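`CC[N-:1]/[N+:3](C)=[N:5]/C.CS[C:9]#[CH:2]`

What does putting a trifluoromethyl group in place of a methylthio group on C9 do to the barrier and the transition state of this ring closure?

The bonds at stake are those of the methylthio member, `CC[N-:1]/[N+:3](C)=[N:5]/C.CS[C:9]#[CH:2]>>CC[N:1]1[N:3](C)[N:5](C)[C:9](SC)=[CH:2]1`: N5-C9 and N1-C2 form, and none is drawn as breaking. N5-N3, drawn double, drops to a single bond. C9-C2, drawn triple, stands double in the product. The ethyl group stays on N1, and a methyl group stays on each of N3 and N5. The formal charges on N1 and N3 are gone from the drawn product, a five-membered ring of N1, N3, N5, C9 and C2.

The group that varies sits on C9, an atom that takes on a new bond. It is methylthio in `[CH:2]#[C:9]SC` and trifluoromethyl in `[CH:2]#[C:9]C(F)(F)F`. The other partner, `CC[N-]/[N+](C)=N/C`, is common to both members. C2 carries hydrogen in both and stands next to the changed position.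

This leaves four questions. How high is each barrier? Does the change show at the bond on C9, or at the bond on its neighbour? How evenly do the two new bonds form? Where does each member end?

Unless something else is named, an energy here is an electronic energy at ωB97M-V/def2-TZVP on geometries from B3LYP-D3(BJ)/def2-SVP in the gas phase, and a barrier is counted from the separated molecules. In the calculation, going from the trifluoromethyl member to the methylthio member raises the barrier in electronic energy above the separated molecules at ωB97M-V/def2-TZVP//B3LYP-D3(BJ)/def2-SVP in the gas phase by 4.0 kcal/mol, from 19.2 kcal/mol to 23.2 kcal/mol.

Now the transition states, where the reacting atoms of each member form a ring of five atoms. The transition state is early in both members. The bond orders are of Wiberg's kind, in the IAO basis, at B3LYP-D3(BJ)/def2-SVP.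

The carbon bearing the group comes up for inspection with its new bond, N5-C9, along with the mean of both forming bonds. The two members are about the same in the mean share of their change in bond order that the two forming bonds have made and the share of its change in bond order that N5-C9 has made, all at the transition state.

The neighbouring carbon is the next place to look, at the new bond N1-C2. The share of its change in bond order that N1-C2 has made at the transition state of the methylthio member, 36%, is larger than that at the transition state of the trifluoromethyl member, 30%.

How evenly do the two forming bonds change? The synchronicity at the transition state of the trifluoromethyl member, 0.85, is larger than that at the transition state of the methylthio member, 0.76.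

Where does the step end? The products are `CCN1C=C(SC)N(C)N1C` and `CCN1C=C(C(F)(F)F)N(C)N1C`, and the reaction energy in electronic energy between the separate, relaxed molecules of the two sides at ωB97M-V/def2-TZVP//B3LYP-D3(BJ)/def2-SVP in the gas phase for the trifluoromethyl member, -60.3 kcal/mol, is lower than that for the methylthio member, -56.4 kcal/mol.

One further comparison concerns the method behind the geometries: the barrier in electronic energy above the separated molecules at B3LYP-D3(BJ)/def2-SVP in the gas phase for the methylthio member, 18.2 kcal/mol, is higher than that for the trifluoromethyl member, 14.0 kcal/mol.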